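The forecaster saw the structures, the bonds that change, the level and the medium, and that is all; it saw no number of the calculation. Let us put on the board what it had in front of it: `Br[C:8]([CH:3]=[CH2:4])=[CH2:1].COCC[CH:7]=[O:6]>>COCC[C@H:7]1[CH2:4][CH:3]=[C:8](Br)[CH2:1][O:6]1`.

As drawn, from left to right, this step is a hetero-Diels-Alder reaction of a diene with a heterodienophile.

Partner A is `[CH2:4]=[CH:3][C:8](=[CH2:1])Br`, which bears C1, C3, C4 and C8, and partner B is `COCC[CH:7]=[O:6]`, which bears O6 and C7.

Reading the drawing, we see two bonds form, C4-C7 and C1-O6. C3-C8 rises to a double bond, while C4-C3, C8-C1 and C7-O6 each drop to a single bond. The ring that closes holds six atoms: O6, C1, C8, C3, C4 and C7. The bromine stays on C8, and the chain with its ether oxygen stays on C7.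

Now let us walk through the forecaster's reasoning, starting with the height of the climb. The forecaster judged that nothing in this pair should be activated. The forecaster argued that an alkyl chain with a remote ether oxygen should do little for the aldehyde. The forecaster thought that a bromine on an internal diene carbon should act as a weak inductive acceptor and a mild donor. With no Lewis acid and no strong polarization, the orbital match between carbonyl and diene should be poor. The forecaster concluded that the barrier should be high.

Next we take the two contacts. The forecaster reasoned that the alkyl chain on C7 should keep the forming C4-C7 distance long. The forecaster reasoned that C1-O6 should be noticeably shorter because carbon-oxygen bonds should be intrinsically shorter than carbon-carbon bonds.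

Last comes the place of the saddle point along the path. The forecaster assumed a modestly exothermic reaction. It expected the saddle point roughly midway between reactants and product, with both bonds partly formed.

We turn to the calculation, and here the level is M06-2X/def2-TZVP//B3LYP-D3(BJ)/def2-SVP in the gas phase, energies are told in electronic energy and a barrier is measured from the separated molecules, save where something else is named. A first figure for the board is a 21.4 kcal/mol barrier in electronic energy above the separated molecules at B3LYP-D3(BJ)/def2-SVP in the gas phase. The figure we carry forward is a 26.6 kcal/mol barrier in electronic energy above the separated molecules at M06-2X/def2-TZVP//B3LYP-D3(BJ)/def2-SVP in the gas phase. The blind forecast of 31.0 kcal/mol for the barrier in electronic energy above the separated molecules at M06-2X/def2-TZVP//B3LYP-D3(BJ)/def2-SVP in the gas phase turned out 4.4 kcal/mol too high. Between the two ends of the step, the calculation has a -29.8 kcal/mol reaction energy in electronic energy between the separate, relaxed molecules of the two sides at M06-2X/def2-TZVP//B3LYP-D3(BJ)/def2-SVP in the gas phase.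

What does it cost to bend each partner into shape? The electronic distortion energy of partner A at B3LYP-D3(BJ)/def2-SVP in the gas phase, 26.1 kcal/mol, is larger than that of partner B, 14.4 kcal/mol. Once bent, the partners meet with an electronic interaction energy of -19.2 kcal/mol between the two distorted partners at the transition state at B3LYP-D3(BJ)/def2-SVP in the gas phase. Turning to the frontier orbitals, the gap from the HOMO of partner B to the LUMO of partner A at B3LYP-D3(BJ)/def2-SVP, 5.7 eV, is smaller than the gap from the HOMO of partner A to the LUMO of partner B at B3LYP-D3(BJ)/def2-SVP, 6.1 eV.

Let us look at the saddle point itself, beginning with the carbon-carbon contact. The optimised structure has C4-C7 measuring 2.05 Å at the transition state. The forecast of 2.25 Å for C4-C7 turned out 0.20 Å too long. The oxygen end of the ring shows C1-O6 measuring 2.01 Å. The forecast of 2.05 Å for C1-O6 turned out 0.04 Å too long, which counts as a hit. The finished ring has C4-C7 measuring 1.53 Å at the product end of the path and C1-O6 measuring 1.41 Å.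

How far have the electrons moved at that point? We need one convention for this: charges are IAO charges and bond orders are Wiberg bond orders in the IAO basis, at B3LYP-D3(BJ)/def2-SVP. The terminal carbon of partner A that meets the oxygen shows -0.28 e on C1 at the reactant end of the path and -0.14 e on C1 at the transition state. The carbonyl oxygen shows -0.39 e on O6 at the reactant end of the path and -0.44 e on O6 at the transition state.

Now we follow the bonds. Along the path the bonds change in one stage. The new contacts show C4-C7 with a bond order of 0.46 at the transition state and C1-O6 with a bond order of 0.38. Within partner A we read C3-C8 with a bond order of 1.40, C4-C3 with a bond order of 1.41 and C8-C1 with a bond order of 1.46. The carbonyl of partner B has C7-O6 with a bond order of 1.43. Against the finished ring, C4-C7 has covered 46% of the way to its product bond order, and C1-O6 has covered 38% of the way to its product bond order. On average the two forming bonds stand at 42% of their change in bond order. The blind forecast that the transition state would be central holds: this is a central transition state.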